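`Br[c:3]1[cH:8][cH:2]o[cH:4]1.O=C/[CH:6]=[CH:1]/Cl`

Start with the bonds, and let the labels guide you. Two new single bonds have to be made, C2-C1 forms and C4-C6 forms, and these tie the furan `Br[c:3]1[cH:8][cH:2]o[cH:4]1` to the chloro-substituted enal `O=C/[CH:6]=[CH:1]/Cl`. What happens to the double bonds as drawn? In the furan, C2-C8 drops to a single bond and C3-C4 drops to a single bond, while C8-C3 rises to a double bond. In the enal, C1-C6 drops to a single bond. No bond is broken outright. The product `O=C[C@H:6]1[C@@H:4]2O[C@@H:2]([CH:8]=[C:3]2Br)[C@@H:1]1Cl` keeps bromine on C3, chlorine on C1 and the aldehyde group on C6, and the furan oxygen now bridges C2 and C4.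

What does the saddle point look like? The reacting atoms form a ring of six atoms there, the approach is endo, and the enal is s-cis. This saddle point and the minima on both sides of it were optimised at B3LYP-D3(BJ)/def2-SVP, and every other level you will hear about is a single point on those same structures.

Now the questions that stay open once the arrows are drawn. How high is the barrier at the geometry's own level? What do the other levels make of that same saddle point? And by how much does each one differ from the starting value?

You need a convention for the energies, and it is this: barriers are counted from the separated molecules; unless something else is named they are given in electronic energy, in the gas phase, at B3LYP-D3(BJ)/def2-SVP. On that footing the calculation finds a barrier in electronic energy above the separated molecules at B3LYP-D3(BJ)/def2-SVP in the gas phase that comes to 15.0 kcal/mol. Keep the hybrid and swap the basis set, and you get a barrier in electronic energy above the separated molecules at B3LYP-D3(BJ)/6-31G(d)//B3LYP-D3(BJ)/def2-SVP in the gas phase that comes to 14.2 kcal/mol. Next in the list stands a barrier in electronic energy above the separated molecules at PBE0-D3(BJ)/def2-SVP//B3LYP-D3(BJ)/def2-SVP in the gas phase that comes to 12.0 kcal/mol. With the triple-zeta basis the computed value is a barrier in electronic energy above the separated molecules at PBE0-D3(BJ)/def2-TZVP//B3LYP-D3(BJ)/def2-SVP in the gas phase that comes to 15.3 kcal/mol. The remaining level yields a barrier in electronic energy above the separated molecules at ωB97X-D/def2-TZVP//B3LYP-D3(BJ)/def2-SVP in the gas phase that comes to 22.2 kcal/mol.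

And the reaction energy? At the geometry's own level you have a reaction energy in electronic energy between the separate, relaxed molecules of the two sides at B3LYP-D3(BJ)/def2-SVP in the gas phase that comes to -9.5 kcal/mol. The single points start with a reaction energy in electronic energy between the separate, relaxed molecules of the two sides at B3LYP-D3(BJ)/6-31G(d)//B3LYP-D3(BJ)/def2-SVP in the gas phase that comes to -11.9 kcal/mol. Then come a reaction energy in electronic energy between the separate, relaxed molecules of the two sides at PBE0-D3(BJ)/def2-SVP//B3LYP-D3(BJ)/def2-SVP in the gas phase that comes to -18.2 kcal/mol and a reaction energy in electronic energy between the separate, relaxed molecules of the two sides at PBE0-D3(BJ)/def2-TZVP//B3LYP-D3(BJ)/def2-SVP in the gas phase that comes to -14.5 kcal/mol. Closing this set is a reaction energy in electronic energy between the separate, relaxed molecules of the two sides at ωB97X-D/def2-TZVP//B3LYP-D3(BJ)/def2-SVP in the gas phase that comes to -10.5 kcal/mol.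

Now set each barrier against the starting one, in the same order of levels. Going from B3LYP-D3(BJ)/def2-SVP to B3LYP-D3(BJ)/6-31G(d)//B3LYP-D3(BJ)/def2-SVP, in electronic energy in the gas phase, moves the barrier, counted from the separated molecules, by 0.8 kcal/mol, which counts as about the same. Going from B3LYP-D3(BJ)/def2-SVP to PBE0-D3(BJ)/def2-SVP//B3LYP-D3(BJ)/def2-SVP, in electronic energy in the gas phase, lowers the barrier, counted from the separated molecules, by 3.0 kcal/mol. Going from B3LYP-D3(BJ)/def2-SVP to PBE0-D3(BJ)/def2-TZVP//B3LYP-D3(BJ)/def2-SVP, in electronic energy in the gas phase, moves the barrier, counted from the separated molecules, by 0.4 kcal/mol, which counts as about the same. Going from B3LYP-D3(BJ)/def2-SVP to ωB97X-D/def2-TZVP//B3LYP-D3(BJ)/def2-SVP, in electronic energy in the gas phase, raises the barrier, counted from the separated molecules, by 7.2 kcal/mol.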